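`CO[C@@:2]1(CC#N)[CH:3]=[CH:1][C:7]1=O`

In the reactant, C2 carries a methoxy group and a cyanomethyl group, and its neighbour C7 carries the carbonyl oxygen. As drawn, the step is `CO[C@@:2]1(CC#N)[CH:3]=[CH:1][C:7]1=O>>CO/[C:2](CC#N)=[CH:3]\[CH:1]=[C:7]=O`. The reactant is a cyclobutenone: a four-membered carbon ring holding one carbonyl group and one carbon-carbon double bond. Going round the ring, the atoms are C2, C3, C1 and C7, and C7 closes back onto C2. C3 and C1 each carry one hydrogen and share the ring's double bond, and C1 is also bonded to C7. C2 is the saturated carbon of the ring and a stereocentre, with four different neighbours: the methoxy oxygen, the methylene carbon of the cyanomethyl group, C3 and C7.

On the product side the ring is gone, and an open chain runs from C2 through C3 and C1 to C7. Tracing the bonds across the arrow, C7-C2 breaks and no bond forms. The other three changes are changes of order along the chain: C7-C1 rises to a double bond, C3-C2 rises to a double bond, and C1-C3 drops to a single bond. C7 thus ends with two double bonds, one to C1 and one to its oxygen, and this makes it the ketene carbon of the product. In the product C2 has three neighbours and belongs to a carbon-carbon double bond, with the methoxy group cis to C1 and the cyanomethyl group trans to it. The methoxy and cyanomethyl groups stay attached to C2, and none of their own bonds is among those that change. What remains is the height of the path from the ring to the chain.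

Energies are electronic, at B3LYP-D3(BJ)/def2-SVP; the barrier is counted from the minimum at the reactant end of the path; each number in a solvent rests on single points at the gas-phase geometries and is set against the gas phase; 0.5 kcal/mol or less counts as about the same. For the opening of the ring the calculation finds a barrier of 31.5 kcal/mol in the gas phase. With the conductor-like model, acetonitrile raises the barrier by 0.8 kcal/mol; toluene raises it by 0.4 kcal/mol: the second counts as about the same as in the gas phase. With SMD, acetonitrile raises the barrier by 1.1 kcal/mol; toluene raises it by 0.7 kcal/mol. Which of the two continuum models is used, the conductor-like one or SMD, moves the barrier by no more than 0.5 kcal/mol for either solvent. Charges are IAO charges. The labelled atoms are C1, C2, C3 and C7, the carbons of the ring as drawn, and at them C7-C2 breaks, C7-C1 rises to a double bond, C3-C2 rises to a double bond and C1-C3 drops to a single bond. Signs aside, the labelled atoms bear about as much charge at the transition state as at the reactant end of the path. Of every 100 steps computed alike whose labelled atoms bear about as much charge, signs aside, at the transition state, acetonitrile in the conductor-like model lowers the barrier in 48, leaves it about the same in 35 and raises it in 17: this step is one of the 17 with the higher barrier; in SMD acetonitrile raises this step's barrier.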